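You have the reaction on the board: `C1C(CC2NC(=C[C@H](C=2C1=O)c1ccc(Cl)cc1)[C@@]([O-:9])([NH2+:7]CCC)OC)(C)C.[c:8]1(=[O:10])[nH:2]cccc1>>CC1(C)CC2NC(=C[C@@H](c3ccc(cc3)Cl)C=2C(=O)C1)[C@]([OH:9])(OC)[NH:7]CCC.[c:8]1(cccc[n:2]1)[OH:10]`. The forecaster thought at once that the separated charges of the substrate should be very unfavourable. What can you read off the drawing for yourself? In the substrate N7 carries a positive charge and O9 a negative one, and both are bonded to the same carbon. In the pyridone N2 and C8 are neighbours in the ring, N2 bears H2, and O10 sits on C8. Two bonds form, O9-H2 and H7-O10, and two break, N7-H7 and N2-H2. In kind, the step is a proton relay via 2-pyridone that turns a zwitterionic tetrahedral adduct into the neutral form.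

How high a barrier should somebody estimate from the drawing alone? The forecaster reasoned that neutralising the charges would far outweigh the cost of the less favoured tautomer. The forecaster judged that little heavy-atom reorganisation would be needed. The forecaster concluded that the driving force should set the height of the barrier, and zero-point and thermal corrections might shave it further.

And what about the two protons? The forecaster pictured O9 as the hungriest site, so H2 should be largely on O9 in the transition structure. That distance would be only modestly longer than a normal hydroxyl bond. The forecaster argued that O10 would become strongly basic only once the ring had lost H2. An early transition state should keep H7 closer to N7, but that bond should be stretched well beyond a normal ammonium bond.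

Now to the calculation. A neural network potential named OrbMol v2 provided energies and geometries. Barriers count from the starting minimum, in gas-phase free energy (1 atm, 298 K, Grimme's treatment of low modes), unless noted; at the reactant end the molecules form a single complex.

So how high is it? The calculation arrives at a 1.3 kcal/mol barrier. The blind forecast of 2.5 kcal/mol for the barrier turned out 1.2 kcal/mol too high. One starting conformer lies behind the barrier.

Turn to H2, which is bonded to N2 in the reactants and to O9 in the products. For the bond to N2, compare N2-H2 at 1.05 Å at the reactant end with N2-H2 of length 1.34 Å in the transition state. For the bond to O9, set two pictures next to each other: O9-H2 at 0.99 Å at the path's product end, and O9-H2 at 1.16 Å at the transition state. The guess of 1.12 Å for O9-H2 ended up 0.04 Å too short.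

You can read the same two bonds another way. The bond orders are Wiberg's, taken from GFN2-xTB. Here you find O9-H2 with a bond order of 0.50 in the transition state and N2-H2 with a bond order of 0.37.

What about H7, bonded to N7 in the reactants and to O10 in the products? The bond to O10 appears as H7-O10 at 1.00 Å at the product end, and as H7-O10 at 1.45 Å at the saddle. Put the two bonds to oxygen side by side, and H7-O10 at the saddle, 1.45 Å, is longer than O9-H2, 1.16 Å. On the pyridone's oxygen you also find H7-O10 with a bond order of 0.21 at the saddle and O10-C8 with a bond order of 1.38.

That leaves the bond to N7. Its bond order gives you N7-H7 with a bond order of 0.67. Its two lengths are N7-H7 at 1.04 Å at the path's reactant end and N7-H7 at 1.11 Å at the saddle. The guess of 1.20 Å for N7-H7 lay 0.09 Å too long. The potential stands in for ωB97M-V/def2-TZVPD. The energy of the saddle point was lowered by three tenths of a kcal/mol, a shift fitted to DFT on related steps.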